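The bond to be made in `CO[C:9](=[O:3])[N-:1][N+:4]#[C:6]CC(C)C>>CO[c:9]1[o:3][c:6](CC(C)C)[n:4][n:1]1` is C6-O3, which joins the two ends of the chain O3, C9, N1, N4, C6, and no bond has to be broken. The reactant is a nitrile imine, an open-chain molecule that is neutral overall, with a formal negative charge on N1 and a formal positive charge on the neighbouring nitrogen, N4. N4 is triply bonded to C6, the nitrile carbon. C6 carries an isobutyl group, attached through its methylene end, and has no other substituent. N1 carries C9, the carbon of a methoxycarbonyl group. C9 is doubly bonded to O3 and singly bonded to the oxygen of the methoxy group. As O3 closes onto C6, C9-O3 drops to a single bond in the same step, N1-C9 rises to a double bond, and the triple bond C6-N4 drops to a double bond. The product is an oxadiazole: its new ring of five atoms holds O3, now bonded to both C6 and C9, and the formal charges on N1 and N4 are gone.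

We have computed 31 reactions of this reaction's class ourselves and counted them into a card (a summary in numbers, counted over reactions of one class); as drawn, each of them is a ring closure of an N-acyl nitrile imine to a 1,3,4-oxadiazole; these reactions all start from a nitrile imine with a methoxycarbonyl group on the end nitrogen and a carbon group on the nitrile carbon. Measured from the minimum at the reactant end of the path, every barrier here is an electronic energy at ωB97M-V/def2-TZVP//B3LYP-D3(BJ)/def2-SVP in the gas phase. The card's barriers have a median of 7.0 kcal/mol; eight of ten lie between 6.4 kcal/mol and 7.9 kcal/mol. The card checks itself: one member is left out and estimated by the median of the rest, and so each in turn; the mean miss is 0.6 kcal/mol, and for 90% of the members the estimate comes within two kcal/mol. The card's estimate for this reaction, made without it, comes to 7.0 kcal/mol. Computed, this reaction's barrier comes to 7.9 kcal/mol. Held against the range that eight in ten of the card's barriers fill, this barrier lies at its upper edge, within 0.1 kcal/mol of that end. By 0.9 kcal/mol the estimate is too low: a miss larger than the card's mean error, 0.6 kcal/mol. At the saddle point, C6-O3: between 2.17 Å and 2.24 Å in eight of ten of the card's reactions, 2.23 Å by the card's estimate, 2.24 Å in the calculation.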